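Let us put the two molecules on the board and read what is drawn. The one partner is `[BH3-:8][NH3+:9]`: a boron with a formal negative charge bonded to a nitrogen with a formal positive charge, each carrying hydrogens only. H8 sits on B8, H9 sits on N9. The other partner is `COC/[N:2]=[CH:6]/c1ccccc1`. Its reacting atoms are N2 and C6, joined by a double bond. C6 carries the phenyl ring and one hydrogen; N2 carries a methylene group that leads on to a methoxy group.

Now the products, `[BH2:8][NH2:9]` and `COC[NH:2][CH2:6]c1ccccc1`. Two hydrogens have changed hands. H9-N9 breaks and H9-N2 forms. B8-H8 breaks and H8-C6 forms. C6-N2 drops to a single bond. What remains of the boron partner has no formal charges as drawn.

So we have a list of questions. Does all of this happen in a single passage over one saddle point, or does something rest in between? Where on the path does the transition state lie? How far has each hydrogen come when we get there? And how high is the top?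

Two conventions, so that we all read the same thing: charges are IAO charges and bond orders are Wiberg bond orders in the IAO basis. And for energies, unless something else is named, an energy here is an electronic energy at B3LYP-D3(BJ)/def2-SVP in the gas phase, and a barrier is counted from the complex of the two partners.

On the shape of the path, the calculation finds that the path runs in one stage.

Let us then walk along it and stop somewhere in the middle, looking at each hydrogen between the atom it leaves and the atom it goes to: 51% into the stretch of the path in which the bonds change, the electronic energy at B3LYP-D3(BJ)/def2-SVP in the gas phase stands at 15.2 kcal/mol above the complex of the two partners; H9-N2 is 1.51 Å long (bond order 0.22), H8-C6 is 1.72 Å long (0.16), H9-N9 is 1.09 Å long (0.68), B8-H8 is 1.26 Å long (0.78).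

Where is the top from here? In the calculation the transition state comes at 59% of the stretch of the path in which the bonds change, and judged by how far the bond changes have come, the transition state is central.

What about each hydrogen at that place, taken with its own pair of bonds? For the hydrogen between the two nitrogens, at the transition state, H9-N9 and H9-N2 are about equally far along. For the hydrogen between boron and carbon, B8-H8 and H8-C6 are about equally far along at the transition state.

Now the height. The saddle point stands for an 18.7 kcal/mol barrier in electronic energy above the complex of the two partners at B3LYP-D3(BJ)/def2-SVP in the gas phase. On the same geometries, the second treatment yields a 23.1 kcal/mol barrier in electronic energy above the complex of the two partners at ωB97M-V/def2-TZVP//B3LYP-D3(BJ)/def2-SVP in the gas phase.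

What is left is the product end. There we look at the same four distances again, and at where the energy stands relative to our starting complex: 98% into the stretch of the path in which the bonds change, the electronic energy at B3LYP-D3(BJ)/def2-SVP in the gas phase stands at 9.8 kcal/mol below the complex of the two partners; H9-N2 is 1.02 Å long (bond order 0.86), H8-C6 is 1.12 Å long (0.86), H9-N9 is 1.97 Å long (0.04), B8-H8 is 1.97 Å long (0.06).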